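Take the reaction as drawn, and read off which groups sit on or next to the reacting atoms: `C[Si](C)(C)C[CH2:3]/[CH:2]=[CH:7]\[CH:6]=[CH2:5]>>C[Si](C)(C)C/[CH:3]=[CH:2]/[CH:7]=[CH:6]\[CH3:5]`. The step drawn here, read from left to right, is a [1,5]-sigmatropic hydrogen shift.

Start on the left-hand side. What sits on C3? You find two hydrogens, one of them named H3, then C2 of the chain, and a methylene group that carries a silicon atom with three methyl groups. The silyl group thus stands one carbon away from C3, on a carbon outside the reacting atoms. And at the other end of the chain? C5 is a methylene end, with two hydrogens and its bond to C6. Between these two ends lie C2, C7 and C6, each with one hydrogen. The reactant is therefore an open-chain conjugated diene: C2-C7 and C6-C5 are the double bonds, C7-C6 is the single bond between them, and C3 and C6 are drawn cis on C2-C7. You see no ring and no formal charge anywhere in the molecule.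

Which bonds change? H3-C3 breaks and H3-C5 forms. C3-C2 rises to a double bond, and C7-C6 rises to a double bond. C2-C7 drops to a single bond, and C6-C5 drops to a single bond. The silyl group takes part in none of these changes.

What is new in the product? C5 now bears three hydrogens, the former H3 among them, and has become a methyl group on C6. C3 now bears one hydrogen, and its new double bond to C2 is drawn trans. The new double bond C7-C6 is drawn cis. The product is again an open-chain conjugated diene, now with a methyl end.

Counted from the reactant at its lowest located minimum; in this class one molecule passes through the saddle point; all at B3LYP-D3(BJ)/def2-SVP in the gas phase, the geometries and harmonic frequencies too. Zero-point energy is what a molecule's vibrations keep at absolute zero; a barrier takes in its change from starting point to saddle point. The barrier goes from 33.8 kcal/mol in electronic energy to 30.8 kcal/mol with zero-point energy: by -3.0 kcal/mol. 610 reactions of the class are counted: their median correction is -3.0 kcal/mol, and four of five run from -3.5 kcal/mol to -2.4 kcal/mol. A margin of 0.6 kcal/mol around the electronic barrier less 3.0 kcal/mol took in at least four in five of these reactions: keep it for a further reaction. Here: 33.8 kcal/mol less 3.0 kcal/mol leaves 30.8 kcal/mol, against 30.8 kcal/mol computed: 0.0 kcal/mol apart, inside the margin.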